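Take the ring of five reacting atoms and build it from its two parents. You have `C[Si](C)(C)C[N:4]=[N+:8]=[N-:9]`, which brings the chain N4, N8, N9, with the trimethylsilylmethyl group on N4. You also have `FC[C:2]#[CH:7]`, which brings the two triple-bonded carbons, with the fluoromethyl group on C2 and a hydrogen on C7. Each end of the nitrogen chain needs one carbon. How many ways can you pair them? Two, and that is your fork.

Here is the substituted carbon at terminal nitrogen path, drawn as `C[Si](C)(C)C[N:4]=[N+:8]=[N-:9].FC[C:2]#[CH:7]>>C[Si](C)(C)C[n:4]1[n:8][n:9][c:2](CF)[cH:7]1`. N4-C7 forms and N9-C2 forms, and you arrive at `C[Si](C)(C)Cn1cc(CF)nn1`. Now the substituted carbon at substituted nitrogen path, drawn as `C[Si](C)(C)C[N:4]=[N+:8]=[N-:9].FC[C:2]#[CH:7]>>C[Si](C)(C)C[n:4]1[n:8][n:9][cH:7][c:2]1CF`. N4-C2 forms and N9-C7 forms, and you arrive at `C[Si](C)(C)C[n:4]1[n:8][n:9][cH:7][c:2]1CF`. Look at what you have drawn. Each product is a five-membered ring of three nitrogens and two carbons. The fluoromethyl group stands on the carbon next to N9 in the one and next to N4 in the other. The atoms are the same, and the pairing is what differs.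

That leaves you with three questions. How far have the new bonds come at each transition state? What barrier does each path have? And what sets the two transition states apart?

Begin with the bonds, and with what the words mean here: the bond orders are of Wiberg's kind, in the IAO basis and the charges are IAO charges, at B3LYP-D3(BJ)/def2-SVP. Take the substituted carbon at terminal nitrogen path to its transition state: N4-C7 stands at 22% of its change in bond order at the transition state of the substituted carbon at terminal nitrogen path, and N9-C2 stands at 19% of its change in bond order. And the other pairing? N4-C2 stands at 20% of its change in bond order at the transition state of the substituted carbon at substituted nitrogen path, and N9-C7 stands at 24% of its change in bond order. Where on the way do these two structures stand? The transition state is early in both paths.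

Now the energies. Here the level is ωB97M-V/def2-TZVP//B3LYP-D3(BJ)/def2-SVP in the gas phase, energies are told in electronic energy and a barrier is measured from the separated molecules, save where something else is named. What barrier does each path have? Going from the substituted carbon at terminal nitrogen path to the substituted carbon at substituted nitrogen path raises the barrier in electronic energy above the separated molecules at ωB97M-V/def2-TZVP//B3LYP-D3(BJ)/def2-SVP in the gas phase by 1.2 kcal/mol, from 16.0 kcal/mol to 17.2 kcal/mol. And the verdict? The substituted carbon at terminal nitrogen path is favoured over the substituted carbon at substituted nitrogen path, of the paths computed.

Now turn to the transition states themselves. Does one new bond run in front of the other on the substituted carbon at terminal nitrogen path? N4-C7 and N9-C2 are about equally far along at the transition state of the substituted carbon at terminal nitrogen path. What about the charges, beginning at the end of the nitrogen chain? The charge on N9 at the transition state of the substituted carbon at terminal nitrogen path, -0.19 e, and that at the transition state of the substituted carbon at substituted nitrogen path, -0.17 e, are about the same. At the other end, the calculation has N4 with a charge of -0.18 e at the transition state of the substituted carbon at terminal nitrogen path beside N4 with a charge of -0.20 e at the transition state of the substituted carbon at substituted nitrogen path. Next, the carbons. On the substituted carbon at terminal nitrogen path, the pair shows C7 with a charge of -0.19 e at the transition state of the substituted carbon at terminal nitrogen path and C2 with a charge of -0.07 e. On the substituted carbon at substituted nitrogen path, the pair shows C2 with a charge of -0.03 e at the transition state of the substituted carbon at substituted nitrogen path and C7 with a charge of -0.21 e.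

What about the two finished rings? The reaction energy in electronic energy between the separate, relaxed molecules of the two sides at ωB97M-V/def2-TZVP//B3LYP-D3(BJ)/def2-SVP in the gas phase on the substituted carbon at terminal nitrogen path, -79.7 kcal/mol, and that on the substituted carbon at substituted nitrogen path, -79.4 kcal/mol, are about the same. Take one last look at the barriers: the barrier in electronic energy above the separated molecules at B3LYP-D3(BJ)/def2-SVP in the gas phase on the substituted carbon at terminal nitrogen path, 10.6 kcal/mol, and that on the substituted carbon at substituted nitrogen path, 11.2 kcal/mol, are about the same.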